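`CC(=O)[N-:1]/[N+:4](C)=[N:8]/C.CO[C:6](C)=[CH2:2]>>CO[C@:6]1(C)[N:8](C)[N:4](C)[N:1](C(C)=O)[CH2:2]1`

`C/[N:8]=[N+:4](\C)[N-:1]C(=O)C(F)(F)F.CO[C:6](C)=[CH2:2]>>CO[C@@:6]1(C)[N:8](C)[N:4](C)[N:1](C(=O)C(F)(F)F)[CH2:2]1`

One class holds both reactions shown: taken from left to right as drawn, either one is a 1,3-dipolar cycloaddition of an azimine to an alkene.

The single change between the two reactions is one group on N1: the acetyl member has an acetyl group there, and the trifluoroacetyl member has a trifluoroacetyl group, with three fluorines in place of the three hydrogens of the acetyl methyl. On the left-hand side of each reaction stand two molecules. One is the azimine, a chain of three nitrogens, N1, N4 and N8. N1 carries the formal negative charge and the acyl group, N4 carries the formal positive charge and a methyl group, and N8 carries a methyl group and is double-bonded to N4. The other is the alkene, with a methylene end at C2 and, at C6, a methoxy group and a methyl group. On the right-hand side of each reaction stands one molecule, a five-membered ring of C6, N8, N4, N1 and C2, with neither formal charge left. Two bonds form: N8-C6 and N1-C2. N8-N4 drops to a single bond. C6-C2 drops to a single bond. On both sides the acyl group sits directly on N1, an atom with a new bond on the right-hand side. The fluorines of the trifluoroacetyl member sit further off, on the carbon next to the carbonyl carbon, and that carbon stands two bonds from N1.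

The four numbers rest on the structures optimised at B3LYP-D3(BJ)/def2-SVP, on which the harmonic frequencies are computed at the same level; neither the level nor the medium changes: each number is a reaction energy at B3LYP-D3(BJ)/def2-SVP in the gas phase; reaction energies are ranked with their signs, the more negative being the lower, and not ranked at 1.0 kcal/mol or less apart; either member's reaction energy is a difference between the separate, relaxed molecules of the two sides: right-hand side less left-hand side; zero-point correction means adding, for each molecule, the energy that its harmonic vibrations keep at absolute zero.

The acetyl member's reaction energy in electronic energy amounts to -42.1 kcal/mol, the trifluoroacetyl member's to -38.6 kcal/mol; the difference comes to 3.5 kcal/mol, and the lower value belongs to the acetyl member.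

The acetyl member has a reaction energy of -37.9 kcal/mol in the zero-point-corrected energy, the trifluoroacetyl member one of -34.5 kcal/mol; the acetyl member's reaction energy is the lower of the two, by 3.4 kcal/mol.

The trifluoroacetyl member's reaction energy less the acetyl member's equals the energy of an exchange on paper, in which the trifluoroacetyl member's reaction runs forwards and the acetyl member's backwards.

The step from electronic energy to the zero-point-corrected energy changes the reaction energy of the acetyl member by +4.2 kcal/mol and that of the trifluoroacetyl member by +4.1 kcal/mol; that takes the difference from +3.5 kcal/mol to +3.4 kcal/mol: a change of 0.1 kcal/mol.

In this class, where 300 pairs of 222 reactions are counted, the median shift of a reaction energy is 4.7 kcal/mol in size, the median change of a difference 0.2 kcal/mol; eight in ten differences change by 0.4 kcal/mol or less; ranking is possible in electronic energy for 235 pairs: in the zero-point-corrected energy the ranking comes out the same in 228, opposite in none, too close to call in 7; the pairs counted for the class include this pair.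

In the case of one more pair from this class, take the difference in the zero-point-corrected energy to be its value in electronic energy: within 0.4 kcal/mol of that value eight times out of ten; in 228 of the 235 ranked pairs the lower member stays the same; for a single reaction energy the median shift is 4.7 kcal/mol: at least twice a difference's 0.2 kcal/mol; what is measured is the change of the kind of energy, not the error of the harmonic treatment.

The rule, applied to this pair, misses by 0.1 kcal/mol, within the 0.4 kcal/mol allowed; and the acetyl member keeps the lower reaction energy from electronic energy to the zero-point-corrected energy.

How often such an estimate holds was counted on some computed cases of the class; for further cases it may hold less often.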